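The one bond that has to be made in `Fc1ccc([C:1](=[O:6])[N-:9][N+:5]#[C:8]c2ccccc2)cc1>>Fc1ccc(-[c:1]2[o:6][c:8](-c3ccccc3)[n:5][n:9]2)cc1` is C8-O6, and no bond has to break outright; the other three, C1-O6, N9-C1 and C8-N5, stay in place and change their order. Read the reactant along its chain. The fluorophenyl ring hangs on C1, which is the carbonyl carbon, with O6 doubly bonded to it. C1 is also bonded to N9. N9 carries the formal negative charge and is bonded to N5, which carries the formal positive charge. N5 is triple-bonded to C8, and C8 carries the plain phenyl ring. So the five atoms O6, C1, N9, N5 and C8 form an open chain, and O6 and C8 are its two ends. Joining those ends closes a ring, and that is the whole reaction: one molecule goes in and one comes out, with no partner, no hydrogen moved and no atom lost.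

Now the bookkeeping on the drawn structures. C8-O6 forms. C1-O6 drops to a single bond, so O6 ends up with two single bonds, one to C1 and one to C8. N9-C1 rises to a double bond, and N9 gives up its formal negative charge. C8-N5 goes from triple to double, and N5 gives up its formal positive charge. The link between the two nitrogens stays a single bond as drawn. The two formal charges have cancelled, and the product is neutral.

That product is an oxadiazole, a five-membered ring of two carbons, two nitrogens and one oxygen, with the fluorophenyl ring on one carbon and the phenyl ring on the other. Both of those outer rings come through unchanged. What is left to ask is how high the pass is for this closure.

Energies are electronic, at B3LYP-D3(BJ)/def2-SVP; the barrier is counted from the minimum at the reactant end of the path; each number in a solvent rests on single points at the gas-phase geometries and is set against the gas phase; 0.5 kcal/mol or less counts as about the same. For the closure of O6 onto C8, the calculation finds a barrier of 6.5 kcal/mol in the gas phase. Acetonitrile raises the barrier by 1.7 kcal/mol in the conductor-like model and raises it by 1.8 kcal/mol in SMD. Toluene raises the barrier by 0.9 kcal/mol in the conductor-like model and raises it by 1.6 kcal/mol in SMD. Of the two solvents in the conductor-like model, acetonitrile gives the higher barrier, by 0.8 kcal/mol. Charges are IAO charges. The labelled atoms are C1 and O6 of the carbonyl group, the two nitrogens N9 and N5, and C8, the carbon that carries the phenyl ring; at them C8-O6 forms, N9-C1 rises to a double bond, C1-O6 drops to a single bond, and C8-N5 goes from triple to double. The labelled atoms bear about as much charge, whatever its sign, at the transition state as at the reactant end of the path. In every 100 steps computed alike whose labelled atoms bear about as much charge, signs aside, at the transition state, acetonitrile in the conductor-like model lowers the barrier in 46, raises it in 18 and leaves it about the same in 36: this step belongs to the 18 with the higher barrier; in SMD acetonitrile raises this step's barrier.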